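The bonds to be made in `CC(=O)[CH:4]=[N+:1]=[N-:7].COC[CH:6]=[CH2:2]>>COC[C@H:6]1[C@H:4](C(C)=O)[N:1]=[N:7][CH2:2]1` are C4-C6 and N7-C2, and none has to be broken outright. As drawn, from left to right, this step is a 1,3-dipolar cycloaddition of a diazo compound to an alkene.

What does the diazo compound bring? It is diazoacetone, `CC(=O)[CH:4]=[N+:1]=[N-:7]`. Its chain runs from an acetyl group through C4, which bears one hydrogen, to N1 and on to the terminal nitrogen N7. As drawn, a double bond joins C4 to N1, N1 carries the positive formal charge and N7 the negative one.

What does the alkene bring? It is allyl methyl ether, `[CH2:2]=[CH:6]COC`. C2 is its methylene end and bears two hydrogens. C6 carries one hydrogen and a methoxymethyl group, and a double bond joins C6 to C2.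

Which atom meets which? C4 bonds to C6, the alkene carbon with the methoxymethyl group. N7 bonds to C2, the methylene end. C4-N1 drops to a single bond, and C6-C2 drops to a single bond. N1-N7 is drawn as a double bond on both sides of the arrow, so the drawn structures give it no change.

Which groups carry no changed bond? The carbonyl of the acetyl group on C4 and the ether oxygen of the methoxymethyl group on C6 stand as drawn in both the reactants and the product.

What is new in the product? A five-membered ring of C4, N1, N7, C2 and C6 closes, with N1-N7 inside it and neither nitrogen charged. C4 now bears the acetyl group and C6 the methoxymethyl group, each a stereocentre as drawn.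

Counted from the separated molecules; in this class two molecules meet at the saddle point; all at B3LYP-D3(BJ)/def2-SVP in the gas phase, the geometries and harmonic frequencies too. Added here is the change in zero-point energy, the energy that a molecule's vibrations keep even at absolute zero. In electronic energy 12.5 kcal/mol, with zero-point energy 14.3 kcal/mol: this reaction's correction comes to +1.8 kcal/mol. Four in five of 641 counted reactions of the class show a correction from +1.2 kcal/mol to +2.0 kcal/mol, median +1.6 kcal/mol. Adding 1.6 kcal/mol to the electronic barrier of each of these reactions gave the one with zero-point energy to within 0.4 kcal/mol in at least four cases in five: the margin to keep. For this reaction the sum is 14.1 kcal/mol, the computed barrier 14.3 kcal/mol: a gap of 0.2 kcal/mol, inside the margin.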